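In `[CH:2]#[N+:6][NH-:5].CCOC(=O)C[C:1]#[CH:3]>>CCOC(=O)C[c:1]1[cH:2][n:6][nH:5][cH:3]1`, two bonds have to be made: C2-C1 and N5-C3. Neither is present on the left, where the atoms that they join belong to separate molecules. The first molecule is a chain of three heavy atoms, with C2 at one end, N6 in the middle and N5 at the other end. N6 bears a formal positive charge and N5 a formal negative charge. In the second molecule, C1 carries the methylene group that leads to the ester group, and C3 is the terminal carbon. On the left, C2-N6 and C1-C3 are drawn as triple bonds. On the right, both stand in a five-membered ring, whose atoms in sequence are C1, C2, N6, N5 and C3. The side chain with the ester group remains on C1, and N5 keeps its hydrogen.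

As drawn, from left to right, this step is a 1,3-dipolar cycloaddition of a nitrile imine to an alkyne.

The saddle point and the minima on both sides were optimised at B3LYP-D3(BJ)/def2-SVP, and each further level in this discussion is a single point on those geometries. Two questions are open. How high is the barrier at each level? How far does each single point stand from the geometry's own level?

For the energies, unless the sentence names something else, read every energy as electronic energy at B3LYP-D3(BJ)/def2-SVP in the gas phase and every barrier as measured from the separated molecules. The optimised saddle point carries a barrier that comes to 5.2 kcal/mol in electronic energy above the separated molecules at B3LYP-D3(BJ)/def2-SVP in the gas phase. The first single point gives a barrier that comes to 7.5 kcal/mol in electronic energy above the separated molecules at M06-2X/6-311+G(d,p)//B3LYP-D3(BJ)/def2-SVP in the gas phase. The second single point gives a barrier that comes to 6.5 kcal/mol in electronic energy above the separated molecules at PBE0-D3(BJ)/def2-TZVP//B3LYP-D3(BJ)/def2-SVP in the gas phase.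

Now the two ends of the step. The optimised minima yield a -111.5 kcal/mol reaction energy in electronic energy between the separate, relaxed molecules of the two sides at B3LYP-D3(BJ)/def2-SVP in the gas phase. The first single point yields a -111.2 kcal/mol reaction energy in electronic energy between the separate, relaxed molecules of the two sides at M06-2X/6-311+G(d,p)//B3LYP-D3(BJ)/def2-SVP in the gas phase. The second single point yields a -115.5 kcal/mol reaction energy in electronic energy between the separate, relaxed molecules of the two sides at PBE0-D3(BJ)/def2-TZVP//B3LYP-D3(BJ)/def2-SVP in the gas phase.

What remains is the second question, taken in the same sequence of levels. For the first single point, set against B3LYP-D3(BJ)/def2-SVP, M06-2X/6-311+G(d,p)//B3LYP-D3(BJ)/def2-SVP raises the barrier, counted from the separated molecules, by 2.3 kcal/mol; both barriers are in electronic energy in the gas phase. Turning to the second single point, set against B3LYP-D3(BJ)/def2-SVP, PBE0-D3(BJ)/def2-TZVP//B3LYP-D3(BJ)/def2-SVP raises the barrier, counted from the separated molecules, by 1.3 kcal/mol; both barriers are in electronic energy in the gas phase.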